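`C=CC[N+:8](=[CH2:6])[O-:2].C1CC1[CH:9]=[CH2:1]>>C=CC[N:8]1[CH2:6][C@H:9](C2CC2)[CH2:1][O:2]1`

`C=CC[N+:8](=[CH2:6])[O-:2].C=CC[CH:9]=[CH2:1]>>C=CC[N:8]1[CH2:6][C@H:9](CC=C)[CH2:1][O:2]1`

The two reactions drawn here belong to one class: read from left to right, each is a 1,3-dipolar cycloaddition of a nitrone to an alkene.

The single change between the two structures is the group on C9: a cyclopropyl group in the cyclopropyl member, an allyl group in the allyl member. C9 is itself a reacting atom, one end of a new bond. Both members share the nitrone `C=CC[N+:8](=[CH2:6])[O-:2]`, in which N8 bears the positive formal charge, a double bond to the methylene carbon C6, a single bond to O2 with its negative formal charge, and an allyl group of its own. The alkene partner is `[CH2:1]=[CH:9]C1CC1`, vinylcyclopropane, in the cyclopropyl member, and `C=CC[CH:9]=[CH2:1]`, a diene with two terminal double bonds linked through one methylene carbon, in the allyl member. In each, the reacting double bond joins C9 to the terminal methylene carbon C1. In both members C6-C9 forms and O2-C1 forms, while C6-N8 drops to a single bond and C9-C1 drops to a single bond. The three-membered ring of the cyclopropyl member and the second double bond of the allyl member stay as drawn. Each product is a neutral isoxazolidine, a five-membered ring of N8, C6, C9, C1 and O2, with the allyl group on N8 and the varied group on C9.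

Gaps of 1.0 kcal/mol or less are left uncalled; the geometries come from B3LYP-D3(BJ)/def2-SVP for both kinds of energy, the harmonic frequencies from the same level; either member's barrier starts from the separated molecules; the numbers compared are barriers at B3LYP-D3(BJ)/def2-SVP in the gas phase; 298.15 K and 1 atm, ideal gas, are the conditions of the free energies; from two separated molecules a barrier in free energy also counts the free motion that is lost when the two move as one at the saddle point, which the electronic energy leaves out.

The barriers in electronic energy are 9.1 kcal/mol for the cyclopropyl member and 8.1 kcal/mol for the allyl member: 1.0 kcal/mol apart, and so too close to call.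

In free energy the barrier is 23.8 kcal/mol for the cyclopropyl member and 22.6 kcal/mol for the allyl member; between the two lies a gap of 1.2 kcal/mol, the allyl member being the lower.

With the change of the kind of energy the cyclopropyl member's barrier moves by +14.7 kcal/mol and the allyl member's by +14.5 kcal/mol; the gap, the allyl member's barrier less the cyclopropyl member's, goes from -1.0 kcal/mol to -1.2 kcal/mol: a move of 0.2 kcal/mol.

Over 161 counted pairs, made of 208 reactions of this class, the sizes of the moves have these medians: 14.5 kcal/mol for a barrier, 0.5 kcal/mol for a gap; for eight of ten gaps the move is 0.8 kcal/mol or less; 97 of the pairs have a gap that is called in electronic energy: in free energy the order is kept in 80 of these, turned round in none and too close to call in 17; this pair is among those counted.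

Should a further pair of this class come up, the gap in free energy is usually found within 0.8 kcal/mol of the gap in electronic energy; the barriers themselves move at least twice as far: 14.5 kcal/mol in the median against 0.5 kcal/mol; the 0.8 kcal/mol comes from the spread of the gaps' moves and says nothing of the error of the harmonic treatment.

Here the gap moves by 0.2 kcal/mol, which is within the allowance of 0.8 kcal/mol; the order of the two is too close to call in electronic energy and called in free energy, with the allyl member the lower.

How often such an estimate holds was counted on some computed cases of the class; for further cases it may hold less often.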